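`COC(=O)[N-:4]/[N+:6](C)=[N:5]/C.CCO[C:1]#[CH:2]>>CCO[C:1]1=[CH:2][N:5](C)[N:6](C)[N:4]1C(=O)OC`

`C/[N:5]=[N+:6](\C)[N-:4]C(=O)C(F)(F)F.CCO[C:1]#[CH:2]>>CCO[C:1]1=[CH:2][N:5](C)[N:6](C)[N:4]1C(=O)C(F)(F)F`

Read from left to right, both reactions drawn here are of one class: each is a 1,3-dipolar cycloaddition of an azimine to an alkyne.

The methoxycarbonyl member and the trifluoroacetyl member share the same alkyne and the same three-nitrogen skeleton. The alkyne carries an ethoxy group on C1 and a hydrogen on C2. In the azimine, the nitrogen atoms form the chain N5, N6, N4. N5 bears a methyl group and is drawn with a double bond to N6. N6, the central atom, bears a second methyl group and a formal positive charge. N4, the other end of the chain, bears a formal negative charge and the acyl-type group. In both members, two new bonds form: N5-C2 and N4-C1. As drawn, no bond breaks outright. N5-N6 drops to a single bond, and the triple bond C1-C2 becomes a double bond in the ring. The one group that is changed stands directly on N4, an atom that gains a bond in the reaction. It is attached through its carbonyl carbon. In the methoxycarbonyl member that carbon carries a methoxy group, and in the trifluoroacetyl member it carries a trifluoromethyl group. Each product is a neutral five-membered ring of three nitrogen atoms and two carbon atoms. The ring keeps the ethoxy group on C1, the hydrogen on C2, a methyl group on each of N5 and N6, and the varied group on N4.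

Two barriers that lie 1.0 kcal/mol or less apart count as too close to call; each structure is optimised at B3LYP-D3(BJ)/def2-SVP, and the harmonic frequencies are computed on it at the same level; all barriers here come from one level, B3LYP-D3(BJ)/def2-SVP, in the gas phase; for either member a barrier is the height above the separated molecules; for the free energies every molecule counts as an ideal gas at 1 atm and 298.15 K; at the saddle point the two molecules move as one: of two molecules' translation and rotation only one molecule's is left, and the free energy counts that loss where the electronic energy does not.

For the methoxycarbonyl member the barrier in electronic energy is 5.3 kcal/mol, for the trifluoroacetyl member it is 3.7 kcal/mol: the trifluoroacetyl member has the lower barrier, by 1.6 kcal/mol.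

The methoxycarbonyl member's barrier stands at 19.3 kcal/mol and the trifluoroacetyl member's at 18.4 kcal/mol in free energy, a gap of 0.9 kcal/mol: too close to call.

Going from electronic energy to free energy, the barrier of the methoxycarbonyl member moves by +14.0 kcal/mol, that of the trifluoroacetyl member by +14.7 kcal/mol: the gap (the trifluoroacetyl member's barrier less the methoxycarbonyl member's) goes from -1.6 kcal/mol to -0.9 kcal/mol and so moves by 0.7 kcal/mol.

For the 532 pairs counted in this class, which 359 reactions make up, the median size of a barrier's move is 13.1 kcal/mol, that of a gap's move 0.5 kcal/mol; 1.0 kcal/mol or less is the move of eight gaps in ten; the order that is called in electronic energy, in 355 pairs, stands in free energy in 315, is turned round in 1 and is too close to call in 39; this pair is among those counted.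

When a further pair of the class is taken up, the gap in free energy is estimated as the gap in electronic energy, plus or minus 1.0 kcal/mol in eight cases of ten; a barrier by itself moves by 13.1 kcal/mol in the median, at least twice as far as a gap (0.5 kcal/mol); how true the harmonic treatment is lies outside these numbers.

For this pair the gap's move is 0.7 kcal/mol: within the 1.0 kcal/mol that covers eight cases of ten; the trifluoroacetyl member has the lower barrier in electronic energy; in free energy the two are too close to call.

How often such an estimate holds was counted on some computed cases of the class; for further cases it may hold less often.

Outside that comparison, on the same geometries, the more reliable ωB97M-V/def2-TZVP gives electronic barriers of 12.9 kcal/mol for the methoxycarbonyl member and 11.6 kcal/mol for the trifluoroacetyl member.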